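At the reactant end of the path stand two separate molecules, with none of the changing bonds yet touched. One is `FC(F)(F)[C:5]#[N+:4][O-:9]`, in which a trifluoromethyl group sits on C5, C5 is drawn with a triple bond to N4, and N4 carries a formal positive charge beside the formal negative charge on O9. The other is `C[C:7]1=[CH:8]C1`, a three-membered carbon ring whose double bond joins C7, the carbon bearing the methyl group, to C8, which bears one hydrogen. The product is `C[C@:7]12C[C@H:8]1[O:9][N:4]=[C:5]2C(F)(F)F`. Reading the two sides of the equation against each other gives the list of changes. C5-C7 forms, and O9-C8 forms. C5-N4 drops to a double bond, and C7-C8 drops to a single bond. The three-membered ring stays in place and ends up sharing the edge C7-C8 with a new five-membered ring. At the saddle point the reacting atoms C5, N4, O9, C8 and C7 make up a ring of five atoms.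

The drawn structures leave several matters open. How high is the barrier? Where on the path does the transition state lie? How far has each of the two new bonds come at the points that the calculation follows, and do the changes run in one stage or in several?

Two conventions are needed to read what comes next. On the bonds, by bond order is meant the Wiberg bond order in the IAO basis. On the energies, unless something else is named, an energy here is an electronic energy at B3LYP-D3(BJ)/def2-SVP in the gas phase, and a barrier is counted from the complex of the two partners.

The position of the saddle point is the natural place to begin, and in the computed path the transition state comes at 21% of the stretch of the path in which the bonds change. In terms of the bonds themselves, judged by how far the bond changes have come, the transition state is early. The things to look at in the molecule close to this place are the two gaps that must close, from C5 to C7 and from O9 to C8: at 25% of the stretch of the path in which the bonds change the electronic energy at B3LYP-D3(BJ)/def2-SVP in the gas phase is 11.3 kcal/mol above the complex of the two partners, with C5-C7 at 2.26 Å (bond order 0.27), O9-C8 at 2.44 Å (0.20). The climb itself comes out as a barrier in electronic energy above the complex of the two partners at B3LYP-D3(BJ)/def2-SVP in the gas phase that comes to 11.4 kcal/mol. A single-point energy on the same geometries yields a barrier in electronic energy above the complex of the two partners at ωB97M-V/def2-TZVP//B3LYP-D3(BJ)/def2-SVP in the gas phase that comes to 13.7 kcal/mol.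

Beyond the saddle point the question turns to the course of the two new bonds. For the carbon-carbon bond the calculation finds that C5-C7 is half changed at 40% of the stretch of the path in which the bonds change. For the carbon-oxygen bond, O9-C8 is half changed at 50% of that stretch. As to the form of the path as a whole, along the path the bonds change in one stage.

What remains is the product end, where the five-membered ring is closed and the attention goes to the lengths and bond orders that the two new bonds have reached, along with the energy of that point: at 100% of the stretch of the path in which the bonds change the electronic energy at B3LYP-D3(BJ)/def2-SVP in the gas phase is 58.9 kcal/mol below the complex of the two partners, with C5-C7 at 1.54 Å (bond order 0.99), O9-C8 at 1.56 Å (0.89).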